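The groups around the reacting atoms can be read from the reaction as drawn, `CCc1cccc[c:7]1[O:6]/[C:8](C)=[N:3]/C>>CCc1cccc[c:7]1[N:3](C)[C:8](C)=[O:6]`. In the reactant, the ring carbon C7 bears O6, and the ring carbon next to C7 carries an ethyl group. The ring holds no other substituent. O6 is joined to C8, which bears a methyl group and is double-bonded to N3, and N3 carries a methyl group of its own. In the product, N3 stands on C7 and keeps its methyl group, while C8 keeps its methyl group and is double-bonded to O6. So C7-N3 forms and C7-O6 breaks, O6-C8 rises to a double bond, and C8-N3 drops to a single bond.

As drawn, from left to right, this step is a Chapman rearrangement.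

The forecaster pictured N3 attacking C7 in a tight arrangement with C8 and O6 close by. It expected negative charge to build on the ring at the saddle point. It reasoned that nothing on the ring would stabilize that charge. The forecaster expected the ethyl group to push the barrier up. For the overall energy, a strong carbon-oxygen double bond should repay the loss of the carbon-nitrogen double bond. The forecaster thought the nitrogen lone pair of the product would gain conjugation with both the new carbonyl and the ring. The forecaster concluded that the step should run downhill.

Now the height of the climb. The level is ωB97M-V/def2-TZVP//B3LYP-D3(BJ)/def2-SVP in the gas phase and the energies are given in electronic energy, unless something else is named; a barrier is counted from the reactant at its lowest located minimum. For this saddle point the calculation arrives at a 42.5 kcal/mol barrier in electronic energy above the reactant at its lowest located minimum at ωB97M-V/def2-TZVP//B3LYP-D3(BJ)/def2-SVP in the gas phase. The blind forecast of 42.0 kcal/mol for the barrier in electronic energy above the reactant at its lowest located minimum at ωB97M-V/def2-TZVP//B3LYP-D3(BJ)/def2-SVP in the gas phase lies 0.5 kcal/mol under the calculated value and counts as a hit.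

The same structures can be carried through other levels. On the geometries optimised at B3LYP-D3(BJ)/def2-SVP, the saddle point's and those of the minima on both sides, the barrier in electronic energy above the reactant at its lowest located minimum in the gas phase comes to 41.2 kcal/mol at B3LYP-D3(BJ)/def2-SVP, 41.5 kcal/mol at B3LYP-D3(BJ)/6-31G(d), 45.8 kcal/mol at M06-2X/6-31G(d), 42.7 kcal/mol at ωB97X-D/def2-SVP and 42.5 kcal/mol at ωB97M-V/def2-TZVP. Three comparisons go with these figures. Set against B3LYP-D3(BJ)/def2-SVP, B3LYP-D3(BJ)/6-31G(d)//B3LYP-D3(BJ)/def2-SVP moves the barrier, counted from the reactant at its lowest located minimum, by 0.3 kcal/mol, which counts as about the same, both in electronic energy in the gas phase. Set against B3LYP-D3(BJ)/def2-SVP, M06-2X/6-31G(d)//B3LYP-D3(BJ)/def2-SVP raises the barrier, counted from the reactant at its lowest located minimum, by 4.6 kcal/mol, both in electronic energy in the gas phase. Set against B3LYP-D3(BJ)/def2-SVP, ωB97X-D/def2-SVP//B3LYP-D3(BJ)/def2-SVP raises the barrier, counted from the reactant at its lowest located minimum, by 1.5 kcal/mol, both in electronic energy in the gas phase.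

What remains is where the step leads. The path ends at a -16.7 kcal/mol reaction energy in electronic energy between the minima at the two ends of the path at ωB97M-V/def2-TZVP//B3LYP-D3(BJ)/def2-SVP in the gas phase. The calculation also holds a -18.0 kcal/mol reaction energy in electronic energy between the minima at the two ends of the path at B3LYP-D3(BJ)/def2-SVP in the gas phase. The step closes on a -19.2 kcal/mol reaction energy in electronic energy between the separate, relaxed molecules of the two sides at ωB97M-V/def2-TZVP//B3LYP-D3(BJ)/def2-SVP in the gas phase. The blind forecast of -17.0 kcal/mol for the reaction energy in electronic energy between the separate, relaxed molecules of the two sides at ωB97M-V/def2-TZVP//B3LYP-D3(BJ)/def2-SVP in the gas phase lies 2.2 kcal/mol over the calculated value.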